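`CN(Cc1ccccc1)[C@H]1CC[C:1](=[O:5])c2ccccc21.[RuH:4]<-1<-2<-3<-4<-5<-6(<-[cH]7[cH]5[c]4(C)[cH]3[cH]2[c]71C(C)C)[O]CC[NH:3]6C`

What stays the same on both sides of this step is the frame around the reacting atoms. The organic partner keeps its fused benzene ring, its saturated ring and the stereocentre carrying the benzyl(methyl)amino group. The metal partner keeps its aromatic ring ligand, with its methyl and isopropyl groups, and its chelate ring, in which an oxygen and N3 both hold Ru4 and an ethylene bridge joins them.

The step, from a tetralone and a ruthenium hydride complex to the tetralol and the ruthenium complex without those hydrogens, reads `CN(Cc1ccccc1)[C@H]1CC[C:1](=[O:5])c2ccccc21.[RuH:4]<-1<-2<-3<-4<-5<-6(<-[cH]7[cH]5[c]4(C)[cH]3[cH]2[c]71C(C)C)[O]CC[NH:3]6C>>CN(Cc1ccccc1)[C@H]1CC[C@@H:1]([OH:5])c2ccccc21.[Ru:4]<-1<-2<-3<-4<-56([O]CC[N:3]6C)<-[c]6(C)[cH]1[cH]2[c]5([cH]3[cH]46)C(C)C`. The drawing shows a transfer of two hydrogens, one from ruthenium and one from nitrogen, to a carbonyl group. The carbonyl group in question is C1-O5, and C1 also bears the aromatic ring of the tetralone and a methylene group of the saturated ring. As the drawing has it, C1-H4 and O5-H3 form, and Ru4-H4 and N3-H3 break. On the metal side, H4 is a hydride on Ru4, and H3 is the amine hydrogen on N3, which also carries a methyl group. The ligands of Ru4 at the start include cymene and an amino alkoxide. On the product side, C1 is a new stereocentre carrying an alcohol group. The structures and energies were obtained with a neural network potential, OrbMol v2.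

The drawing leaves several things open. Do the partners stay together on either side of the step? Where does each moving hydrogen stand at the top, and does one travel ahead of the other? Which way does the aromatic ring on C1 lie against the ring ligand of Ru4? Is there a stop on the way? How much energy does the step take, and how do its ends compare?

At the start and at the end the two molecules form a single complex. No bond lengths are given for the start and the end, as too few were checked.

The top carries the answers on the hydrogens. The hydride still bridges metal and carbon at the transition state, nearer to carbon, while the proton is on the move. C1-H4 comes to 1.20 Å at the top, and Ru4-H4 is 1.92 Å at the top. At the top N3-H3 measures 1.14 Å, and O5-H3 is 1.38 Å at the top. The paths of the hydrogens have these angles: the angle Ru4-H4-C1 is 152° at the top, and the angle N3-H3-O5 is 170° at the top. Among the heavy atoms, at the top O5-C1 stands at 1.34 Å, and Ru4-N3 is 2.11 Å at the top. In the arrangement computed, the aromatic ring on C1 points away from the ring ligand of Ru4. The path runs through to the alcohol, and it is less sure that no ion pair, with the hydride alone moved, lies on the way behind a saddle point of its own.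

The energies come last. OrbMol v2 imitates ωB97M-V/def2-TZVPD; a small network taught at that level on similar steps corrected the electronic energies. Electronic energies contain no zero-point energy, while a hydrogen moves in this step. The zero is the starting minimum, with gas-phase electronic energy. The step takes a climb of 12.9 kcal/mol to the saddle point. The start is one located arrangement of the partners, in one conformer, which need not be the lowest. The end minus the start comes to 0.0 kcal/mol, and the two count as level. This is a single step of the cycle, from a complex treated as formed.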